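How high is the barrier when a hydride on rhodium moves onto a bound alkene? Turn to the drawing.

`[RhH2+:8]<-1<-2(<-[P:2](c3ccccc3)(CCC[P:1]2(c2ccccc2)c2ccccc2)c2ccccc2)(<-[CH:3](=[CH2:6]1)[O:7]c1cncc(c1)N1CCNCCC1)<-[OH:5]C>>[RhH+:8]<-1(<-[P:1](c2ccccc2)(CCC[P:2]1(c1ccccc1)c1ccccc1)c1ccccc1)(<-[OH:5]C)[C@@H:3]([O:7]c1cc(N2CCNCCC2)cnc1)[CH3:6]`

The step is a hydride shift from a cationic rhodium dihydride to the end carbon of a bound alkene. At the start Rh8 carries bis(diphenylphosphino)propane and methanol. Rh8 also holds its hydrides, H8 among them, and the side-on alkene C3-C6, with O7 on C3 leading to a pyridine ring that bears a seven-membered ring. The origin of geometries and energies is OrbMol v2, a neural network potential. The complex is a cation with one charge, treated without a counterion; one arrangement of the ligands was computed. The alkene starts lined up with the bond from Rh8 to H8, so no turn is in the barrier.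

A blind forecast came first, with the kind of step, the drawing and a short note on the start, and no number. It read the cationic metal as electron-poor and the bound alkene as strongly polarised, with O7 pushing electrons into the double bond and making C6 electron-rich. That made C6 an unnatural target for a hydride, yet the shift left the metal on C3, where the oxygen could support the metal-carbon bond, and turned C6 into a plain methyl group. With little reorganisation needed, and the crowded metal and wide-bite diphosphine loosening the alkene, the forecaster looked for a low barrier, kept from vanishing by the alkene's good donation at the start. The product traded a metal-alkene bond and a metal-hydrogen bond for a metal-carbon bond and a strong carbon-hydrogen bond, but it opened a site that a methyl hydrogen or O7 could only partly fill, and a crowded secondary alkyl cost something, which pointed to a moderate release of energy. The saddle was pictured as early to middling, with H8 staying near the metal and Rh8-H8 stretching only a little.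

Now the calculation. C6-H8 forms, and Rh8-H8 and Rh8-C6 pass into an agostic contact. At the transition state Rh8-H8 measures 1.61 Å; it is 1.57 Å before the step and 1.88 Å after the step, and the forecast of 1.68 Å for Rh8-H8 in the transition structure proved 0.07 Å too long. Rh8-C6 is 2.29 Å before the step, 2.22 Å at the saddle and 2.32 Å after the step. After the step C6-H8 reads 1.16 Å, and at the end H8 and C6 are held by Rh8 in an agostic contact that is not drawn. At the saddle point C3-C6 stands at 1.42 Å; it is 1.36 Å before the step and 1.50 Å after the step. Rh8-C3 moves from 2.13 Å at the transition state to 2.03 Å after the step. Rh8-P2 comes to 2.35 Å at the saddle, against 2.39 Å before the step and 2.25 Å after the step. Before the step Rh8-P1 is 2.27 Å, at the transition state 2.33 Å, after the step 2.37 Å. The distance H5···O7 stays at 1.9 Å throughout. The saddle-point length of C6-H8 is left out, as the method fixes it less well.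

OrbMol v2 approximates ωB97M-V/def2-TZVPD, and a small network trained at that level on like steps corrected its electronic energies. Zero-point energy is not part of the electronic energies, and a hydrogen moves in this step. Values are gas-phase electronic energy, counted from the starting minimum. The computation finds a climb of 3.0 kcal/mol to the saddle point. One starting conformer stands behind the barrier. For the barrier the guess came to 7.0 kcal/mol, 4.0 kcal/mol too high. The step ends 6.1 kcal/mol below its start, which leaves a return barrier of 9.1 kcal/mol. For the end minus the start the forecast came to -8.0 kcal/mol, 1.9 kcal/mol too low.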